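Which groups sit on the reacting atoms of `O=[c:2]1[o:5][c:3](-c2cccc(Oc3ccccc3)c2)[n:6][s:8]1`? The ring has five members: C2, O5, C3, N6 and S8, in that order around the ring, with S8 closing back onto C2. C2 carries an exocyclic carbonyl oxygen and stands between the two ring heteroatoms O5 and S8. C3 stands between O5 and N6, is joined to N6 by a double bond as drawn, and carries the only substituent on the ring. That substituent is an aryl group: a benzene ring bearing a phenoxy group meta to the point of attachment.

What does the reaction do to this ring? As drawn, it is `O=[c:2]1[o:5][c:3](-c2cccc(Oc3ccccc3)c2)[n:6][s:8]1>>O=[C:2]=[O:5].c1ccc(Oc2cccc([C:3]#[N+:6][S-:8])c2)cc1`. Two bonds break, C3-O5 and S8-C2, and no new bond forms between atoms that were apart. The ring falls into two pieces.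

Which atoms go where? C2 leaves with O5 and the carbonyl oxygen as carbon dioxide, and C2-O5 rises to a double bond. C3, N6 and S8 stay joined as a chain, with the aryl group still on C3, and this is a nitrile sulfide. C3-N6 is drawn double in the ring and triple in this product. The product is drawn with a formal positive charge on N6 and a formal negative charge on S8. The nitrogen-sulfur bond stays in place, and so do both benzene rings and the ether oxygen between them.

How high is the barrier to this fragmentation?

Each number in a solvent rests on single points at the gas-phase geometries, in electronic energy at B3LYP-D3(BJ)/def2-SVP, and is set against the gas phase; the barrier is counted from the minimum at the reactant end of the path; up to 0.5 kcal/mol counts as about the same. The calculation gives the fragmentation a barrier of 33.4 kcal/mol in the gas phase. Acetonitrile lowers the barrier by 0.9 kcal/mol in the conductor-like model and lowers it by 1.3 kcal/mol in SMD. Toluene lowers the barrier by 0.4 kcal/mol in the conductor-like model and lowers it by 0.7 kcal/mol in SMD: the first counts as about the same as in the gas phase. In the conductor-like model the barrier comes out about the same in acetonitrile and in toluene: 0.5 kcal/mol apart.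

The charges are IAO charges. The labelled atoms are the five ring atoms as drawn, C2, O5, C3, N6 and S8, and the bonds that change at them are C3-O5 and S8-C2, which break, and C3-N6 and C2-O5, which gain bond order. At the transition state the labelled atoms bear 0.20 e less charge, signs aside, than at the reactant end of the path. Take 100 steps computed alike whose labelled atoms bear over 0.10 e less charge, signs aside, at the transition state: acetonitrile in the conductor-like model lowers the barrier in 31 of them, leaves it about the same in 35 and raises it in 34; this step is among the 31 with the lower barrier; in SMD acetonitrile lowers this step's barrier. With the geometries unchanged, a better level, ωB97M-V/def2-TZVP, gives this step a gas-phase barrier of 41.1 kcal/mol.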